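Which groups sit on or next to the reacting atoms? The structures are these: `COC(OC)[CH2:9]/[CH:1]=[CH:4]\[CH:7]=[CH2:8]>>COC(OC)/[CH:9]=[CH:1]/[CH:4]=[CH:7]\[CH3:8]`. As drawn, from left to right, this step is a [1,5]-sigmatropic hydrogen shift.

C9 is a methylene carbon. It bears H9 and one further hydrogen, and its two carbon neighbours are C1 and a carbon that holds two methoxy groups and one hydrogen. That carbon and its methoxy groups stand next to the reacting atoms, and none of their bonds is among those that change.

What lies along the path of H9? C9, C1, C4, C7 and C8 form an open chain of five carbons, and the reactant holds no ring. C1 and C4 are joined by a double bond and bear one hydrogen each, with C9 and C7 on the same side of that bond as drawn. A single bond joins C4 to C7. C7 bears one hydrogen and is double-bonded to C8, a terminal methylene carbon with two hydrogens.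

Which bonds change? H9-C9 breaks and H9-C8 forms, so H9 passes from one end of the chain to the other. C1-C4 drops to a single bond, and C7-C8 drops to a single bond. C9-C1 rises to a double bond, and C4-C7 rises to a double bond.

What is new in the product? C8 now bears three hydrogens, the former H9 among them, and ends the chain as a methyl group. C9 now bears one hydrogen. The new double bond C9-C1 carries the methoxy-bearing carbon and C4 on opposite sides as drawn, and the new double bond C4-C7 carries C1 and C8 on the same side.

Barriers from the reactant at its lowest located minimum, in electronic energy, in the gas phase, on geometries optimised at B3LYP-D3(BJ)/def2-SVP.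

Between M06-2X/def2-TZVP and ωB97M-V/def2-TZVP this step's barrier moves by 0.0 kcal/mol: from 37.3 kcal/mol to 37.3 kcal/mol. In its class, 502 steps computed alike, the same change comes to +0.2 kcal/mol in the median and to between -0.4 kcal/mol and +1.0 kcal/mol in eight of ten: this step lies inside that span. A small median move, +0.2 kcal/mol: on a next step of this class computed alike allow for 0.8 kcal/mol around the barrier at M06-2X/def2-TZVP with the median added: so near the sum came to the barrier at ωB97M-V/def2-TZVP in eight of ten or more of these steps. Held against this step: the sum, 37.5 kcal/mol, lies 0.2 kcal/mol from the barrier at ωB97M-V/def2-TZVP, 37.3 kcal/mol: inside the allowance.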